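Which bonds change in the step `CC[N+:3](=[CH2:9])[O-:4].C[C:6]#[C:1]c1ncco1>>CC[N:3]1[CH2:9][C:6](C)=[C:1](c2ncco2)[O:4]1`, and how high is its barrier? In `CC[N+:3](=[CH2:9])[O-:4]`, N3 carries an ethyl group and a formal positive charge, C9 is an unsubstituted methylene end double-bonded to N3, and O4, single-bonded to N3, carries a formal negative charge. In `C[C:6]#[C:1]c1ncco1`, C6 and C1 are the two ends of a triple bond: C6 bears a methyl group, and C1 bears an oxazole ring, joined through the ring carbon that stands between the ring nitrogen and the ring oxygen. The step drawn here, read from left to right, is a 1,3-dipolar cycloaddition of a nitrone to an alkyne. Two bonds form: C9-C6 joins the methylene end to the methyl-bearing alkyne carbon, and O4-C1 joins the oxygen to the oxazole-bearing alkyne carbon. C9-N3 drops to a single bond, and C6-C1 drops to a double bond. The product `CC[N:3]1[CH2:9][C:6](C)=[C:1](c2ncco2)[O:4]1` contains a new five-membered ring, closed through these two new bonds, in which N3 and O4 are neutral and C9 is a ring methylene. Barriers from the complex of the two partners, in electronic energy, in the gas phase, on geometries optimised at B3LYP-D3(BJ)/def2-SVP. The barrier of this step: 15.1 kcal/mol at B3LYP-D3(BJ)/def2-SVP; 19.1 kcal/mol at ωB97M-V/def2-TZVP; the move, +4.0 kcal/mol. In its class the 55 steps computed alike have a median move of +1.8 kcal/mol; eight of ten of those steps lie between +0.7 kcal/mol and +3.2 kcal/mol: this step lies over the upper end of that span. On a next step computed alike the B3LYP-D3(BJ)/def2-SVP barrier and the class's median together estimate the barrier that ωB97M-V/def2-TZVP would give, allowance 1.4 kcal/mol: in the class itself that held for eight of ten or more of the steps. Taken as it is, this step's barrier at B3LYP-D3(BJ)/def2-SVP misses the one at ωB97M-V/def2-TZVP by 4.0 kcal/mol; with the median added it reads 16.9 kcal/mol and misses by 2.2 kcal/mol: outside the allowance. The 55 steps counted include this step.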